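On seeing the structures, the forecaster thought at once of a small ring of reacting atoms. Let me put the reaction in front of you: `N[C:8](O)(CO)[CH:1](O)[OH:5]>>N[CH:8](O)CO.O[CH:1]=[O:5]`. The reactant is `N[C:8](O)(CO)[CH:1](O)[OH:5]`, and the products are `N[CH:8](O)CO` and `[O:5]=[CH:1]O`. What has to change between these pictures? You can read it off the drawing. C8-H5 forms. O5-H5 breaks. C8-C1 breaks. The reacting atoms C8, C1, O5 and H5 form a ring of four atoms at the transition state.

Now stay with the forecaster, who had only the structures and the list of changing bonds. The forecaster reasoned that a ring this small would be costly to reach. It reasoned that the hydrogen would have to be handed to a saturated carbon with no lone pair to take it up, and it expected a high barrier from that. Then it weighed what might shift the value. The forecaster thought the amino and hydroxyl groups on C8 would support positive character but should do less for the carbanion-like character it pictured at C8. The forecaster argued that the second hydroxyl group on C1 should stabilise the emerging carbonyl group. It thought the many hydroxyl groups could hold the reactant in a well-stabilised arrangement, and it expected this to raise the barrier slightly. From this weighing the forecaster concluded on a value toward the low side of the range it had in mind.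

What about the geometry? The forecaster expected the carbon-carbon bond to be strongly stretched beyond a single bond. It expected the new carbon-hydrogen contact to be clearly longer than a finished bond of that kind. And the look of the transition state? The forecaster judged that the carbon-carbon cleavage would be advanced while the hydrogen transfer would be roughly in the middle. It assumed a small energy change as well, and it concluded that the transition state should be central.

The RGD1 data set gives the saddle point and the energies: electronic energies at B3LYP-D3/TZVP in the gas phase, each side as the set optimised it, each molecule on its own. Ours, on the set's geometries, are the bond orders (Wiberg, IAO basis) and the IAO charges, at B3LYP-D3(BJ)/def2-SVP. The set assigned the saddle point to this reaction with a trained classifier, and it reports no path followed from it at a DFT level.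

Take the geometry of the four-atom ring, one bond at a time. For the forming bond the optimised saddle point has a C8-H5 distance of 1.48 Å at the transition state. The forecast of 1.45 Å for C8-H5 is 0.03 Å shorter than the calculated value and counts as a hit. How wide is the gap between the two carbons? The same structure shows a C8-C1 distance of 2.16 Å. On that carbon-carbon separation, the forecast of 2.05 Å for C8-C1 is 0.11 Å shorter than the calculated value and counts as a hit. The remaining bond of the transfer appears with an O5-H5 distance of 1.24 Å.

Lengths are one view; you can also ask what share of its change each bond has made. Here C8-H5 has made 26% of its change in bond order, while O5-H5 has made 60% of its change in bond order. For the bond between the carbons, C8-C1 has made 65% of its change in bond order. Set against the forming bond, C8-C1 is further along than C8-H5 at the transition state, and O5-H5 is further along than C8-H5 at the transition state. If you want one figure for the ring, on average the three forming and breaking bonds stand at 50% of their change in bond order at the transition state. Where does that place the saddle point? The blind forecast that the transition state would be central holds: the transition state is central.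

Now the energies. For the balance between the two sides the data set has a reaction energy of 7.6 kcal/mol. For the way back you meet a reverse barrier of 72.1 kcal/mol above the separate products. How high is the forward climb? The calculation finds a 79.7 kcal/mol barrier above the reactant. Here the blind forecast of 65.0 kcal/mol for the barrier lies 14.7 kcal/mol under the calculated value.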